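Take the reaction `C=[C:2]=[N:6][CH:3]1[O:1][CH2:5]1>>C=[CH:2]/[N:6]=[CH:3]\[CH:5]=[O:1]` and start with what sits on the reacting atoms. What do you see on the left? C3 and C5 are the two carbons of a three-membered ring closed by O1. C5 carries H5, and C3 carries N6. N6 is doubly bonded to C2, and C2 is doubly bonded in turn to a methylene end. Now read the right side. The former H5 stands on C2, the ring is gone, and O1 stays on C5 alone. So you can write down what has to change: C3-O1 breaks, C5-H5 breaks and C2-H5 forms. C5-O1 rises to a double bond, C3-N6 rises to a double bond, and C2-N6 drops to a single bond. At the saddle point the reacting atoms form a ring of six atoms.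

Where was that saddle point found? At B3LYP-D3(BJ)/def2-SVP, in the gas phase, and the minima on both sides were optimised there as well. Every other level is a single point on those geometries. So what is open for you? How high is this barrier, and how far does the number differ from level to level?

For everything that comes now, energies are given in electronic energy at B3LYP-D3(BJ)/def2-SVP in the gas phase, unless something else is named, and a barrier is counted from the minimum at the reactant end of the path. Start with the dispersion term: at B3LYP-D3(BJ)/def2-SVP, in electronic energy, the D3(BJ) dispersion term moves the barrier, counted from the minimum at the reactant end of the path, by 0.9 kcal/mol, which counts as about the same. Now swap functional and basis set in one move: going from B3LYP-D3(BJ)/def2-SVP to M06-2X/def2-TZVP//B3LYP-D3(BJ)/def2-SVP, in electronic energy in the gas phase, raises the barrier, counted from the minimum at the reactant end of the path, by 13.3 kcal/mol.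

And the barriers themselves? With the saddle point and the minima on both sides kept as optimised at B3LYP-D3(BJ)/def2-SVP, the barrier in electronic energy above the minimum at the reactant end of the path in the gas phase comes to 46.7 kcal/mol at B3LYP-D3(BJ)/def2-SVP, 47.6 kcal/mol at B3LYP/def2-SVP and 60.0 kcal/mol at M06-2X/def2-TZVP.

Now the two ends of the path, `C=C=NC1CO1` and `C=C/N=C\C=O`. The step from left to right carries a -25.4 kcal/mol reaction energy in electronic energy between the minima at the two ends of the path at B3LYP-D3(BJ)/def2-SVP in the gas phase. Next comes a -24.6 kcal/mol reaction energy in electronic energy between the minima at the two ends of the path at B3LYP/def2-SVP//B3LYP-D3(BJ)/def2-SVP in the gas phase. The last entry for you is a -16.0 kcal/mol reaction energy in electronic energy between the minima at the two ends of the path at M06-2X/def2-TZVP//B3LYP-D3(BJ)/def2-SVP in the gas phase.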